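`C[N+:1](C)([C@@H:4](c1ccccc1F)[CH:6]=[CH2:5])[O-:2]`

The bonds to account for are C5-O2 and C4-N1, in the labelled reaction `C[N+:1](C)([C@@H:4](c1ccccc1F)[CH:6]=[CH2:5])[O-:2]>>C[N:1](C)[O:2][CH2:5]/[CH:6]=[CH:4]/c1ccccc1F`. The step drawn here, read from left to right, is a [2,3]-Meisenheimer rearrangement of an allylic amine oxide. The left side is one molecule, an amine oxide. Its nitrogen N1 carries the formal positive charge and two methyl groups, and it is bonded to the oxide oxygen O2, which carries the formal negative charge, and to the carbon C4. As drawn, C4 is a stereocentre. It bears an ortho-fluorophenyl ring and a vinyl group, whose internal carbon is C6 and whose terminal methylene carbon is C5. The right side is also one molecule, an isomer of the first: a neutral hydroxylamine ether in which O2 links the dimethylamino nitrogen to an allylic chain. C5-O2 is the new bond, and it joins the oxygen to the terminal methylene carbon. C4-N1 breaks, which detaches the benzylic carbon from the nitrogen. In the same step, C5-C6 drops to a single bond and C6-C4 rises to a double bond. Neither formal charge remains on the product side. The stereocentre at C4 is gone, and C4 is now an alkene carbon. The drawing places C5 and the fluorinated ring trans across the C6-C4 double bond.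

In this class one molecule becomes another; both reaction energies are taken between the reactant and the product, each at its lowest located minimum, the reactant side's energy being taken off the product side's; the geometries, the harmonic frequencies and the energies all come from one level, B3LYP-D3(BJ)/def2-SVP in the gas phase; free energies are for ideal gases at 298.15 K, each species at 1 atm; the entropy term of a correction is minus that temperature times the change of entropy, so a loss of entropy gives it a plus sign. A correction of -2.1 kcal/mol leads from this step's reaction energy of -17.6 kcal/mol in electronic energy to -19.7 kcal/mol in free energy. This correction is made of +0.2 kcal/mol in zero-point energy and thermal enthalpy and -2.3 kcal/mol in the entropy term. Leaving the class aside and counting all 17,607 computed steps in which one molecule becomes another, none larger than 26 non-hydrogen atoms, +0.1 kcal/mol is the median correction, and from -1.6 kcal/mol to +3.1 kcal/mol lie four in five; for a step whose class is not counted, that gives the rule by the count of molecules: the electronic reaction energy as it stands, margin 3.0 kcal/mol. -1.8 kcal/mol is the median correction of 91 counted steps of this one class; four in five of them lie from -2.5 kcal/mol to -1.0 kcal/mol; this step's own correction lies inside that range. The class's own rule puts the reaction energy in free energy of a further step of the class at its electronic reaction energy less 1.8 kcal/mol, margin 0.8 kcal/mol (how far that range reaches from its median: at least four in five of the counted steps stay within that margin); neither margin says how accurate a reaction energy is at this level: each measures the spread of the correction. On this step the rule by the count of molecules adds nothing: -17.6 kcal/mol against -19.7 kcal/mol computed, 2.1 kcal/mol apart, inside the count's margin of 3.0 kcal/mol. By the class's rule the estimate is -17.6 kcal/mol less 1.8 kcal/mol, or -19.4 kcal/mol: a gap of 0.3 kcal/mol to the computed -19.7 kcal/mol, inside that rule's margin of 0.8 kcal/mol; on this step the class's rule is the closer of the two.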